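Which groups sit at the reacting atoms in `CN(C)[C:5]([O:3][CH2:7][C:9](c1ncco1)=[CH2:6])=[S:1]>>CN(C)[C:5](=[O:3])[S:1][CH2:6][C:9](c1ncco1)=[CH2:7]`? C5 bears a dimethylamino group, a double bond to S1 and a single bond to O3. O3 leads on to the methylene carbon C7, and C7 to C9. C9 bears an oxazole ring, attached through the ring carbon that lies between its nitrogen and its oxygen, and a double bond to the methylene end C6.

As drawn, from left to right, this step is a concerted [3,3] rearrangement of an O-allylic thiono compound to the S-allylic thiolo compound.

Which bonds change between these atoms? The new bond S1-C6 forms, and O3-C7 breaks. Along the chain between those two bonds, C5-O3 rises to a double bond and S1-C5 drops to a single bond. On the carbon side, C7-C9 rises to a double bond and C9-C6 drops to a single bond.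

What is new in the product? C5 now bears a carbonyl oxygen, O3, beside its dimethylamino group. S1 links C5 to the methylene carbon C6, and C7 is now the methylene end of the double bond on C9.

Both barriers are electronic energies in the gas phase, counted from the reactant at its lowest located minimum, on geometries from B3LYP-D3(BJ)/def2-SVP.

-1.2 kcal/mol: by so much this step's barrier moves from M06-2X/def2-TZVP, 28.8 kcal/mol, to ωB97M-V/def2-TZVP, 27.6 kcal/mol. Among the 201 steps of its class computed alike the median move is -1.1 kcal/mol; between -1.5 kcal/mol and -0.6 kcal/mol lie eight of ten: this step lies inside that span. To estimate the barrier at ωB97M-V/def2-TZVP of a next step computed alike, take its barrier at M06-2X/def2-TZVP, add the median of the class and keep 0.5 kcal/mol as allowance; eight of ten or more of the counted steps lay inside. With nothing added this step's barriers at M06-2X/def2-TZVP and at ωB97M-V/def2-TZVP lie 1.2 kcal/mol apart; the class's median added gives a sum of 27.7 kcal/mol, 0.1 kcal/mol away: within the allowance. This step belongs to the 201 steps counted.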